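What could the forecaster see? It saw the structures, the bonds that change and the question asked, and it saw no computed number. The reaction as drawn is `N12[C@H](CCCC1)C(N(CC[N:3]1CCN(c3ccccc3)CC1)C2=O)=O.C[CH2:6][Br:8]>>C1CCCN2C(=O)N(CC[N+:3]3([CH2:6]C)CCN(CC3)c3ccccc3)C([C@@H]12)=O.[Br-:8]`.

The step is a halide displacement at carbon by a tertiary amine.

In the substrate a six-membered ring carries two nitrogens. One bears a phenyl group, and the other bears a two-carbon chain to a fused bicyclic unit with two carbonyl groups. N3 is the nitrogen with the chain, and C6 is the methylene carbon of the bromoethane. Two bonds change: N3-C6 forms and C6-Br8 breaks. In the product N3 carries a positive formal charge and bromide stands apart as the anion.

What has to be known? We need the height of the barrier and the lengths of the two changing bonds at the saddle point.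

The forecaster reasoned that two neutral molecules must create separated charges here. It reasoned that only their mutual attraction and the polarisable substrate should stabilise those charges. It expected the good leaving group and the nucleophilic tertiary amine to lower the barrier. It expected the three carbon substituents on N3 and the methyl group on C6 to raise it. The forecaster thought the nearby carbonyl groups might give the departing bromide slight stabilisation.

For the geometry, the forecaster reasoned that costly charge separation should make the transition state late. It expected the carbon-bromine bond to be stretched well beyond its normal value. It expected the forming bond to be fairly short, though clearly longer than a finished ammonium bond. The forecaster thought the substituents on N3 would hold that bond slightly long.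

Now the calculation. The neural network potential OrbMol v2 provided both energies and geometries. Numbers mean gas-phase electronic energy, counted from the two partners' complex, unless noted.

What does the climb cost? This step has a barrier that comes to 30.5 kcal/mol. The blind forecast of 24.0 kcal/mol for the barrier ended up 6.5 kcal/mol too low. One initial conformer lies behind the barrier.

Next comes the transition state itself. GFN2-xTB supplied both the charges and the Wiberg bond orders. How much bonding does each changing bond carry there? The calculation gives N3-C6 with a bond order of 0.37 at the saddle and C6-Br8 with a bond order of 0.51. How straight is the arrangement at carbon? The optimised structure shows N3-C6-Br8 at 159° in the transition structure. And where does the charge stand? The substrate has given up charge at the transition state, and the bromoethane has taken up charge at the saddle point.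

Now the lengths. The carbon-bromine bond has C6-Br8 at 1.95 Å at the reactant end of the path and C6-Br8 at 2.56 Å at the transition state. The guess of 2.55 Å for C6-Br8 lay 0.01 Å too short. The new bond has N3-C6 at 1.52 Å at the path's product end and N3-C6 at 1.97 Å at the saddle. The forecast of 2.05 Å for N3-C6 proved 0.08 Å too long. The potential stands in for ωB97M-V/def2-TZVPD.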